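`C/[CH:8]=[CH:6]/[CH2:3][CH2:5]/[CH:7]=[CH:4]/C(F)(F)F`

Two sigma bonds carry this rearrangement: C8-C4 forms and C3-C5 breaks. The starting material is `C/[CH:8]=[CH:6]/[CH2:3][CH2:5]/[CH:7]=[CH:4]/C(F)(F)F`, an open chain in which the methylene carbons C3 and C5 link two alkene units. One alkene, C8-C6, bears a methyl group on C8. The other alkene, C7-C4, bears the trifluoromethyl group on C4. In the product `C[C@@H:8]([CH:6]=[CH2:3])[C@H:4](C(F)(F)F)[CH:7]=[CH2:5]` the two substituted carbons are joined to each other, and each of them has become a stereocentre. The bond C8-C6 drops to a single bond, and so does C7-C4. The bond C6-C3 rises to a double bond, and C5-C7 does likewise, so that C3 and C5 end as terminal methylene carbons of two vinyl groups. Six carbon atoms take part, and every one of them changes its bonding in the same step. At the saddle point the reacting atoms form a ring of six atoms, and the shape of this ring is a boat.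

The structures say which bonds change. How high does the saddle point lie above the open chain, and how does the product compare with the starting material in energy? A second question concerns the method itself: by how much does the computed height differ when the energy is evaluated with another level on the same set of optimised structures? A convention is needed here: barriers are counted from the reactant at its lowest located minimum; unless something else is named they are given in electronic energy, in the gas phase, at B3LYP-D3(BJ)/def2-SVP.

The geometry's own level comes to a barrier of 40.2 kcal/mol in electronic energy above the reactant at its lowest located minimum at B3LYP-D3(BJ)/def2-SVP in the gas phase. Across the step it finds a reaction energy in electronic energy between the separate, relaxed molecules of the two sides at B3LYP-D3(BJ)/def2-SVP in the gas phase that comes to 2.9 kcal/mol.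

The other levels are single points on these structures, taken one name at a time. With the basis set of the geometry kept, the calculation yields a barrier of 44.4 kcal/mol in electronic energy above the reactant at its lowest located minimum at PBE0-D3(BJ)/def2-SVP//B3LYP-D3(BJ)/def2-SVP in the gas phase. Against the starting value, in electronic energy in the gas phase, the change from B3LYP-D3(BJ)/def2-SVP to PBE0-D3(BJ)/def2-SVP//B3LYP-D3(BJ)/def2-SVP raises the barrier, counted from the reactant at its lowest located minimum, by 4.2 kcal/mol. The product side enters as a reaction energy in electronic energy between the separate, relaxed molecules of the two sides at PBE0-D3(BJ)/def2-SVP//B3LYP-D3(BJ)/def2-SVP in the gas phase that comes to 3.5 kcal/mol.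

Next come two levels that share one functional name and differ in basis set. The first of them gives a barrier of 46.4 kcal/mol in electronic energy above the reactant at its lowest located minimum at M06-2X/6-31G(d)//B3LYP-D3(BJ)/def2-SVP in the gas phase. Here in electronic energy in the gas phase, the change from B3LYP-D3(BJ)/def2-SVP to M06-2X/6-31G(d)//B3LYP-D3(BJ)/def2-SVP raises the barrier, counted from the reactant at its lowest located minimum, by 6.3 kcal/mol. Its companion has a barrier of 46.7 kcal/mol in electronic energy above the reactant at its lowest located minimum at M06-2X/def2-TZVP//B3LYP-D3(BJ)/def2-SVP in the gas phase. For this one, in electronic energy in the gas phase, the change from B3LYP-D3(BJ)/def2-SVP to M06-2X/def2-TZVP//B3LYP-D3(BJ)/def2-SVP raises the barrier, counted from the reactant at its lowest located minimum, by 6.5 kcal/mol.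

Two range-separated names remain, both with the triple-zeta basis. One single point returns a barrier of 49.4 kcal/mol in electronic energy above the reactant at its lowest located minimum at ωB97X-D/def2-TZVP//B3LYP-D3(BJ)/def2-SVP in the gas phase. In this case in electronic energy in the gas phase, the change from B3LYP-D3(BJ)/def2-SVP to ωB97X-D/def2-TZVP//B3LYP-D3(BJ)/def2-SVP raises the barrier, counted from the reactant at its lowest located minimum, by 9.2 kcal/mol. The remaining level puts the saddle point at a barrier of 48.6 kcal/mol in electronic energy above the reactant at its lowest located minimum at ωB97M-V/def2-TZVP//B3LYP-D3(BJ)/def2-SVP in the gas phase. Finally, in electronic energy in the gas phase, the change from B3LYP-D3(BJ)/def2-SVP to ωB97M-V/def2-TZVP//B3LYP-D3(BJ)/def2-SVP raises the barrier, counted from the reactant at its lowest located minimum, by 8.4 kcal/mol.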